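`C[N:2]=[C:3]=[N:8]CC#N.C[C:7](=[O:4])[OH:1]`

Study notes on one step, starting from what sits on the reacting atoms as drawn: a methyl group on N2, a cyanomethyl group on N8, and a methyl group on the acid carbon C7. The step as drawn is `C[N:2]=[C:3]=[N:8]CC#N.C[C:7](=[O:4])[OH:1]>>C/[N:2]=[C:3](/[NH:8]CC#N)[O:4][C:7](C)=[O:1]`. The step drawn here, read from left to right, is an addition of a carboxylic acid to a carbodiimide over a ring of six, giving the O-acylisourea.

The left side holds two molecules. One is the carbodiimide `C[N:2]=[C:3]=[N:8]CC#N`, with the cyano group at the end of the arm on N8. The other is acetic acid, `C[C:7](=[O:4])[OH:1]`, where O4 is the carbonyl oxygen on C7 and O1 is the hydroxyl oxygen carrying H1. The right side holds one molecule, `C/N=C(/NCC#N)OC(C)=O`.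

Now the drawn bonds. C3-O4 forms, which ties the acid to the old carbodiimide carbon through its carbonyl oxygen, and easy to mix up later: O4 is the oxygen that ends on C3, with O1 staying on C7 alone. N8-H1 forms as well, and O1-H1 breaks, which puts the acid's hydrogen on the nitrogen with the cyanomethyl group. N8-C3 drops to a single bond. On the acid part, O4-C7 drops to a single bond and C7-O1 rises to a double bond. The ring named in the class runs through C3, O4, C7, O1, H1 and N8.

Throughout this class two molecules become one; both reaction energies are taken between the separate, relaxed molecules of the two sides, the reactant side's energy being taken off the product side's; the level is B3LYP-D3(BJ)/def2-SVP in the gas phase, for geometries and harmonic frequencies too; 298.15 K, every species an ideal gas at 1 atm. This step's reaction energy is -22.2 kcal/mol in electronic energy and -6.7 kcal/mol in free energy: a correction of +15.5 kcal/mol. Two molecules end as one, so free motion has turned into vibration: the entropy term alone comes to +13.3 kcal/mol; beside the entropy term stands +2.2 kcal/mol of zero-point energy and thermal enthalpy. Across all classes, over 22,021 computed steps in which two molecules become one (none larger than 28 non-hydrogen atoms), the median of the corrections is +18.1 kcal/mol and four in five fall between +16.1 kcal/mol and +19.7 kcal/mol; without a class to go by, the estimate is the electronic reaction energy plus 18.1 kcal/mol, give or take 2.0 kcal/mol. That count is mostly of cycloadditions, though, and a whole class of any kind can lie outside its margin, often at about 15 kcal/mol. In this class by itself 49 steps are counted: a median correction of +15.1 kcal/mol, with four in five from +14.5 kcal/mol to +16.5 kcal/mol; the step told here stands inside that range. On a further step of the class the estimate of the reaction energy in free energy is its electronic reaction energy plus 15.1 kcal/mol, give or take 1.4 kcal/mol, as far as that range reaches from the median; neither margin says how accurate a reaction energy is at this level: each measures the spread of the correction. Here the rule by the count of molecules yields -4.1 kcal/mol and the calculation -6.7 kcal/mol: a gap of 2.6 kcal/mol, outside that rule's margin of 2.0 kcal/mol. The class's rule on this step: -22.2 kcal/mol plus 15.1 kcal/mol gives -7.1 kcal/mol, 0.4 kcal/mol from the computed -6.7 kcal/mol, inside the class's margin of 1.4 kcal/mol; here the class's rule comes nearer.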